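`C/[CH:8]=[CH:4]/[CH-:1][N+:9](c1ccncc1)=[CH2:7]`

A student asks: what exactly is "the barrier" of this step, when one saddle point can carry several numbers?

The bond to be made is C7-C8, and the drawing marks no bond as broken: `C/[CH:8]=[CH:4]/[CH-:1][N+:9](c1ccncc1)=[CH2:7]>>C[C@@H:8]1[CH2:7][N:9](c2ccncc2)[CH:1]=[CH:4]1`. In the drawn product, N9-C7 drops to a single bond, C4-C8 drops to a single bond, and C1-C4 rises to a double bond. The product `C[C@H]1C=CN(c2ccncc2)C1` holds a ring of five atoms. As drawn, from left to right, this step is a 1,5-electrocyclisation of a C-vinyl azomethine ylide.

So three questions are open. How high is the saddle point? What happens to that figure as the kind of energy changes? From which point is the count taken?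

Let us fix a convention before we quote anything: unless something else is named, an energy here is an electronic energy at ωB97M-V/def2-TZVP on geometries from B3LYP-D3(BJ)/def2-SVP in the gas phase and a barrier is counted from the reactant at its lowest located minimum. On that footing the calculation finds a barrier that comes to 7.0 kcal/mol above the reactant at its lowest located minimum, in electronic energy at ωB97M-V/def2-TZVP//B3LYP-D3(BJ)/def2-SVP in the gas phase. Now climb the ladder of energies one rung at a time. The next rung holds a barrier that comes to 7.3 kcal/mol above the reactant at its lowest located minimum, in electronic energy with zero-point energy at ωB97M-V/def2-TZVP//B3LYP-D3(BJ)/def2-SVP in the gas phase. At B3LYP-D3(BJ)/def2-SVP in the gas phase, electronic energy with zero-point energy in place of electronic energy moves the barrier, counted from the reactant at its lowest located minimum, by 0.3 kcal/mol: the two values count as about the same. Then comes a barrier that comes to 6.6 kcal/mol above the reactant at its lowest located minimum, in enthalpy at ωB97M-V/def2-TZVP//B3LYP-D3(BJ)/def2-SVP in the gas phase. At B3LYP-D3(BJ)/def2-SVP in the gas phase, enthalpy in place of electronic energy moves the barrier, counted from the reactant at its lowest located minimum, by 0.4 kcal/mol: the two values count as about the same.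

The free energy of activation is the difference in Gibbs free energy between the transition state and the reactant, the quantity that enters the rate constant of a step. Its first form here is a barrier that comes to 8.2 kcal/mol above the reactant at its lowest located minimum, in free energy (harmonic, 1 atm) at ωB97M-V/def2-TZVP//B3LYP-D3(BJ)/def2-SVP in the gas phase. At B3LYP-D3(BJ)/def2-SVP in the gas phase, free energy (harmonic, 1 atm) in place of electronic energy raises the barrier, counted from the reactant at its lowest located minimum, by 1.2 kcal/mol. The treatment of the low modes is the next thing to vary, and it brings a barrier that comes to 8.0 kcal/mol above the reactant at its lowest located minimum, in free energy (low modes after Grimme, 1 atm) at ωB97M-V/def2-TZVP//B3LYP-D3(BJ)/def2-SVP in the gas phase. Then we turn to the standard state, where the calculation has a barrier that comes to 8.2 kcal/mol above the reactant at its lowest located minimum, in free energy (harmonic, 1 M) at ωB97M-V/def2-TZVP//B3LYP-D3(BJ)/def2-SVP in the gas phase. At B3LYP-D3(BJ)/def2-SVP in the gas phase, free energy (harmonic, 1 M) in place of electronic energy raises the barrier, counted from the reactant at its lowest located minimum, by 1.2 kcal/mol. With the low modes treated as before, that standard state brings a barrier that comes to 8.0 kcal/mol above the reactant at its lowest located minimum, in free energy (low modes after Grimme, 1 M) at ωB97M-V/def2-TZVP//B3LYP-D3(BJ)/def2-SVP in the gas phase.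

That leaves the starting point of the count. So far each count has begun at the zero named at the outset. A second starting point is the minimum at the reactant end of the path, and counted from it the saddle point shows a barrier that comes to 7.4 kcal/mol above the minimum at the reactant end of the path, in electronic energy at ωB97M-V/def2-TZVP//B3LYP-D3(BJ)/def2-SVP in the gas phase.

And where does the step lead? The path ends with a reaction energy of -45.9 kcal/mol between the minima at the two ends of the path, in electronic energy at B3LYP-D3(BJ)/def2-SVP in the gas phase. The calculation also has a reaction energy of -52.2 kcal/mol between the minima at the two ends of the path, in electronic energy at ωB97M-V/def2-TZVP//B3LYP-D3(BJ)/def2-SVP in the gas phase.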